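`O=[S@:4]1[CH2:3][C:1](c2cccc(C(F)(F)F)c2)=[CH:5][CH2:7][O:8]1>>O=[S:4]=[O:8].FC(F)(F)c1cccc([C:1](=[CH2:3])[CH:5]=[CH2:7])c1`

`O=[S@@:4]1[CH2:3][CH:1]=[CH:5][CH2:7][O:8]1>>O=[S:4]=[O:8].[CH2:3]=[CH:1][CH:5]=[CH2:7]`

Each of the two reactions drawn here, read from left to right, is a retro-hetero-Diels-Alder loss of sulfur dioxide from a sultine to a diene.

The two structures differ at C1 alone: the 3-(trifluoromethyl)phenyl member carries there a benzene ring bearing a trifluoromethyl group, and the hydrogen member carries a hydrogen atom. The rest of the drawing is common to both. Each reactant is a ring of six atoms, running S4, C3, C1, C5, C7, O8 and back to S4. S4 bears a second oxygen, doubly bonded and outside the ring. O8 links S4 to the methylene carbon C7, and the methylene carbon C3 is attached to S4. The one carbon-carbon double bond of the ring is C1-C5.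

In both reactions two bonds break, C3-S4 and C7-O8, and the ring opens into two molecules. C3-C1 rises to a double bond; C5-C7 rises to a double bond; O8-S4 rises to a double bond; C1-C5 drops to a single bond.

The changed group therefore sits on C1, which keeps all its neighbours. C1 stands next to C3, the atom that loses its bond to S4, and it is one end of both C3-C1 and C1-C5. The trifluoromethyl group itself stands on the benzene ring, meta to the carbon bonded to C1, outside the reacting atoms.

The products in both reactions are sulfur dioxide, made of S4, O8 and the outer oxygen, and a diene with the chain C3, C1, C5, C7. For the hydrogen member this diene is butadiene; for the 3-(trifluoromethyl)phenyl member it carries the 3-(trifluoromethyl)phenyl group on C1.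

No structure is optimised anew for either level: the geometries are those of B3LYP-D3(BJ)/def2-SVP; a barrier means, for both members, the height above the reactant at its lowest located minimum; at 1.0 kcal/mol or less a gap counts as too close to call; all barriers here are electronic energies in the gas phase.

The 3-(trifluoromethyl)phenyl member comes to a barrier of 20.3 kcal/mol at B3LYP/def2-SVP, the hydrogen member to one of 21.9 kcal/mol: the two lie 1.6 kcal/mol apart, and the 3-(trifluoromethyl)phenyl member has the lower barrier.

At B3LYP-D3(BJ)/def2-SVP the calculation gives 18.9 kcal/mol for the 3-(trifluoromethyl)phenyl member and 21.5 kcal/mol for the hydrogen member: the two lie 2.6 kcal/mol apart, and the 3-(trifluoromethyl)phenyl member has the lower barrier.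

The change from B3LYP/def2-SVP to B3LYP-D3(BJ)/def2-SVP moves the 3-(trifluoromethyl)phenyl member's barrier by -1.4 kcal/mol and the hydrogen member's by -0.4 kcal/mol; the gap between the two, counted as the hydrogen member's barrier less the 3-(trifluoromethyl)phenyl member's, changes from +1.6 kcal/mol to +2.6 kcal/mol, by 1.0 kcal/mol.

With 240 pairs of 221 reactions of this class counted, a single barrier moves by a median of 0.4 kcal/mol, the gap of a pair by a median of 0.2 kcal/mol, signs left aside; eight of ten gaps keep within 0.6 kcal/mol; of the 113 pairs whose gap is called at B3LYP/def2-SVP, the order is kept at B3LYP-D3(BJ)/def2-SVP by 105, turned round by none and too close to call for 8; this pair is one of those counted.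

When a further pair of the class is taken up, the estimate of the gap at B3LYP-D3(BJ)/def2-SVP is the gap at B3LYP/def2-SVP, to within 0.6 kcal/mol in eight cases of ten; the barriers themselves move at least twice as far: 0.4 kcal/mol in the median against 0.2 kcal/mol; these numbers leave aside how near either level comes to the truth.

With 1.0 kcal/mol, the move of this pair's gap lies beyond the 0.6 kcal/mol that eight of ten keep; and the order stands: the lower barrier is the 3-(trifluoromethyl)phenyl member's at B3LYP/def2-SVP and at B3LYP-D3(BJ)/def2-SVP.

How often such an estimate holds was counted on some computed cases of the class; for further cases it may hold less often.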